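Which bonds have to be made and broken to turn the two molecules of `FC(F)(F)c1cccc([C:9]#[N+:6][CH2-:4])c1.CN(C)[C:3]#[N:5]>>CN(C)[C:3]1=[N:5][CH2:4][N:6]=[C:9]1c1cccc(C(F)(F)F)c1` into the one product, and what sits at the atoms that carry them? The step drawn here, read from left to right, is a 1,3-dipolar cycloaddition of a nitrile ylide to a cyano group.

Two bonds have to be made, C9-C3 and C4-N5, and no pair of atoms bonded on the left is parted on the right. One molecule on the left is the nitrile ylide, a three-atom chain of C9, N6 and C4. C9 is joined to N6 by a triple bond, N6 bears the formal plus charge, and C4 is a methylene end with the formal minus charge. The other molecule on the left is the cyano compound, whose C3 and N5 are joined by a triple bond. In the product C3-N5 is a double bond, and the triple bond at C9 has also become a double bond, now to N6 within the ring. The product is a single neutral molecule, and the new five-membered ring runs through C3, N5, C4, N6 and C9. Of the reacting atoms, C9 bears a benzene ring, and that ring has a trifluoromethyl group in the meta position. C3 bears a dimethylamino group through its nitrogen. C4 bears two hydrogens, and N5 bears no substituent on either side of the arrow.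

Energies, geometries and harmonic frequencies alike come from B3LYP-D3(BJ)/def2-SVP, gas phase; in this class two molecules become one; both reaction energies are taken between the separate, relaxed molecules of the two sides, the reactant side's energy being taken off the product side's; 298.15 K, every species an ideal gas at 1 atm; the entropy term means minus the temperature times the entropy of the product side less that of the reactant side, so lost entropy shows as a plus. In electronic energy the reaction energy is -68.9 kcal/mol, in free energy -48.5 kcal/mol: this step's correction comes to +20.4 kcal/mol. Two molecules end as one, so free motion has turned into vibration: the entropy term alone comes to +16.5 kcal/mol; beside the entropy term stands +3.9 kcal/mol of zero-point energy and thermal enthalpy. Over 30,148 computed steps of every class in which two molecules become one (up to 28 non-hydrogen atoms), the corrections have their median at +18.1 kcal/mol; +16.0 kcal/mol to +19.8 kcal/mol holds four in five; so the rule by the count of molecules reads, for a step of no known class: its electronic reaction energy plus 18.1 kcal/mol, with 2.1 kcal/mol as the margin. That count is mostly of cycloadditions, though, and a whole class of any kind can lie outside its margin, often at about 15 kcal/mol. Counting this class alone, 54 steps give a median correction of +18.9 kcal/mol, four in five between +18.4 kcal/mol and +19.9 kcal/mol; this step's own correction lies over that range. The class's own rule puts the reaction energy in free energy of a further step of the class at its electronic reaction energy plus 18.9 kcal/mol, margin 1.0 kcal/mol (how far that range reaches from its median: at least four in five of the counted steps stay within that margin); neither margin says how accurate a reaction energy is at this level: each measures the spread of the correction. This step by the count of molecules: -50.8 kcal/mol, against -48.5 kcal/mol from the calculation, a gap of 2.3 kcal/mol, outside the count's margin of 2.1 kcal/mol. Worked with the class's median, -68.9 kcal/mol plus 18.9 kcal/mol comes to -50.0 kcal/mol, which lies 1.5 kcal/mol from the computed -48.5 kcal/mol, outside the class's margin of 1.0 kcal/mol; of the two the class's rule lands nearer.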